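Study notes, one step. The forecaster saw the structures, the bonds that change, the level, the medium and what was asked, and it saw no number of the calculation. This is what it saw: `C[N@@H+:5](C1CC1)[BH3-:9].O=[C:7]=[O:8]>>C[N:5](C1CC1)[BH2:9].O=[CH:7][OH:8]`. The step drawn here, read from left to right, is a transfer of two hydrogens from an amine borane to carbon dioxide. Partner A is `[BH3-:9][N@@H+:5](C)C1CC1`, which bears H9, H5, N5 and B9, and partner B is `O=[C:7]=[O:8]`, which bears C7 and O8.

Reading the drawing: N5 carries a methyl group, a cyclopropyl ring, H5 and B9, and has a formal plus charge. B9 carries H9 and two unnamed hydrogens, and has a formal minus charge. Two bonds form, H5-O8 and H9-C7. Two bonds break, H5-N5 and B9-H9. C7-O8 drops to a single bond.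

The forecaster reasoned that the methyl group and the cyclopropyl ring would donate to N5 and make the hydrogens on B9 more hydridic. That should ease the passage of H9 to C7 and lower the barrier somewhat. Partner B should still be a reluctant acceptor because it would have to bend and give up its linear conjugation. The forecaster pictured H9 roughly midway between B9 and C7 with partner B already bent. It expected H5 to have moved less far from N5 toward O8, since that transfer would wait for negative charge to gather on oxygen. It guessed a figure for the barrier and a length each for H5-O8 and H9-C7. The forecaster concluded that the transition state would stand near the middle of the path.

Now the calculation. Energies are given in electronic energy at ωB97M-V/def2-TZVP//B3LYP-D3(BJ)/def2-SVP in the gas phase and a barrier is counted from the complex of the two partners, unless something else is named. Start with what it costs to reshape the partners and what they get back from each other: the 45.0 kcal/mol of electronic energy to distort partner A, the 41.7 kcal/mol of electronic energy to distort partner B and the electronic interaction energy of -71.9 kcal/mol between them add up to the barrier of 14.8 kcal/mol in electronic energy above the separated molecules at B3LYP-D3(BJ)/def2-SVP in the gas phase. The climb itself comes out as a barrier of 28.1 kcal/mol at ωB97M-V/def2-TZVP//B3LYP-D3(BJ)/def2-SVP in the gas phase, in electronic energy, above the complex of the two partners. The blind forecast of 27.0 kcal/mol for the barrier in electronic energy above the complex of the two partners at ωB97M-V/def2-TZVP//B3LYP-D3(BJ)/def2-SVP in the gas phase came out 1.1 kcal/mol too low, which counts as a hit. The energy balance of the step is a reaction energy of 5.3 kcal/mol at ωB97M-V/def2-TZVP//B3LYP-D3(BJ)/def2-SVP in the gas phase, in electronic energy, between the minima at the two ends of the path.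

On to the saddle point, which has a single imaginary frequency of 1108i cm-1. In that mode the oxygen side and the nitrogen side of H5 carry the motion: H5-O8 makes up 45% of the stretching of the four forming and breaking bonds in the imaginary mode, and H5-N5 makes up 45% of the stretching of the four forming and breaking bonds in the imaginary mode. For the other transfer, H9-C7 makes up 5% of the stretching of the four forming and breaking bonds in the imaginary mode, and B9-H9 makes up 5% of the stretching of the four forming and breaking bonds in the imaginary mode.

Lengths next. On the oxygen side the optimised structure has H5-O8 measuring 1.25 Å at the transition state. The forecast of 1.40 Å for H5-O8 came out 0.15 Å too long. Beyond that lies H5-O8 measuring 0.98 Å at the product end of the path. On the carbon side the geometry has H9-C7 measuring 1.23 Å at the transition state. The forecast of 1.45 Å for H9-C7 came out 0.22 Å too long. The path then reaches H9-C7 measuring 1.12 Å at the product end of the path. The two bonds that break start from H5-N5 measuring 1.02 Å at the reactant end of the path and B9-H9 measuring 1.23 Å. The saddle point has H5-N5 measuring 1.24 Å at the transition state and B9-H9 measuring 1.55 Å.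

The bond orders are of Wiberg's kind, in the IAO basis and the charges are IAO charges, at B3LYP-D3(BJ)/def2-SVP. Among the forming bonds, the bond order of H5-O8 at the transition state, 0.40, is smaller than that of H9-C7, 0.61. Among the breaking bonds, the bond order of H5-N5 at the transition state, 0.46, is larger than that of B9-H9, 0.31. Also in play are a bond order of 1.37 for C7-O8 at the transition state and a bond order of 0.96 for B9-N5.

Then the charge. Partner A has given up 0.39 e of charge at the transition state, and partner B has taken up 0.39 e of charge at the transition state. Boron carries -0.36 e on B9 at the reactant end of the path, then -0.07 e on B9 at the transition state. Carbon carries 0.70 e on C7 at the reactant end of the path, then 0.50 e on C7 at the transition state.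

Last question: how far have the bonds come? For the hydrogen moving from nitrogen to oxygen, H5-N5 stands at 49% of its change in bond order, and H5-O8 stands at 49% of its change in bond order. For the hydrogen moving from boron to carbon, B9-H9 stands at 68% of its change in bond order, and H9-C7 stands at 68% of its change in bond order. The four forming and breaking bonds have made 59% of their change in bond order on average, and the step has a synchronicity of 0.89 at the transition state. Along the path the bonds change in one stage. The blind forecast that the transition state would be central holds: the saddle point is central.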